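The question is how high the barrier of this step stands, and what that number depends on in the calculation. In `C=C/[CH:3]=[N+:8](/C)[O-:2]`, C3 carries a vinyl group and a hydrogen and is doubly bonded to N8, which bears a methyl group and O2. N8 has the positive formal charge and O2 the negative one. In `C[C:6](C1CC1)=[CH2:4]`, C6 carries a methyl group and a cyclopropyl group, and C4 is the methylene end of the double bond. The drawn product is `C=C[C@@H:3]1[N:8](C)[O:2][CH2:4][C@@:6]1(C)C1CC1`. As drawn, from left to right, this step is a 1,3-dipolar cycloaddition of a nitrone to an alkene. C3-C6 forms, O2-C4 forms, C3-N8 drops to a single bond and C6-C4 drops to a single bond, which closes a ring of five atoms.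

From these structures the forecaster reasoned that C6 would become a fully substituted carbon and that C3-C6 would be the demanding bond. It expected the cyclopropyl group to help by stabilizing positive character on C6. The vinyl group on C3 should lower the reactivity of the dipole by delocalization. The forecaster judged that the barrier would stand above that of a simple terminal alkene. For the overall energy the forecaster reasoned that trading two pi bonds for two sigma bonds would release much energy. It expected the lost conjugation of the vinyl group to temper that release.

Now the energies: here the level is ωB97M-V/def2-TZVP//B3LYP-D3(BJ)/def2-SVP in the gas phase, energies are told in electronic energy and a barrier is measured from the separated molecules, save where something else is named. The climb to the saddle point comes out as a 20.8 kcal/mol barrier in electronic energy above the separated molecules at ωB97M-V/def2-TZVP//B3LYP-D3(BJ)/def2-SVP in the gas phase. The blind forecast of 16.0 kcal/mol for the barrier in electronic energy above the separated molecules at ωB97M-V/def2-TZVP//B3LYP-D3(BJ)/def2-SVP in the gas phase proved 4.8 kcal/mol too low.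

Turning to the level of theory, one set of structures, the saddle point and the minima on both sides as optimised at B3LYP-D3(BJ)/def2-SVP, gives a barrier in electronic energy above the separated molecules in the gas phase of 16.3 kcal/mol at B3LYP-D3(BJ)/def2-SVP, 15.1 kcal/mol at PBE0-D3(BJ)/def2-SVP, 21.1 kcal/mol at ωB97X-D/6-311+G(d,p), 17.7 kcal/mol at ωB97X-D/def2-SVP and 20.8 kcal/mol at ωB97M-V/def2-TZVP. Three shifts stand beside these values. Going from B3LYP-D3(BJ)/def2-SVP to PBE0-D3(BJ)/def2-SVP//B3LYP-D3(BJ)/def2-SVP, in electronic energy in the gas phase, lowers the barrier, counted from the separated molecules, by 1.2 kcal/mol. Next, going from B3LYP-D3(BJ)/def2-SVP to ωB97X-D/def2-SVP//B3LYP-D3(BJ)/def2-SVP, in electronic energy in the gas phase, raises the barrier, counted from the separated molecules, by 1.4 kcal/mol. Last, going from B3LYP-D3(BJ)/def2-SVP to ωB97X-D/6-311+G(d,p)//B3LYP-D3(BJ)/def2-SVP, in electronic energy in the gas phase, raises the barrier, counted from the separated molecules, by 4.8 kcal/mol.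

What remains is where the step leads. The path ends with a -21.3 kcal/mol reaction energy in electronic energy between the minima at the two ends of the path at ωB97M-V/def2-TZVP//B3LYP-D3(BJ)/def2-SVP in the gas phase. The same two minima give a -12.8 kcal/mol reaction energy in electronic energy between the minima at the two ends of the path at B3LYP-D3(BJ)/def2-SVP in the gas phase. The separate molecules show a -26.3 kcal/mol reaction energy in electronic energy between the separate, relaxed molecules of the two sides at ωB97M-V/def2-TZVP//B3LYP-D3(BJ)/def2-SVP in the gas phase. The blind forecast of -27.0 kcal/mol for the reaction energy in electronic energy between the separate, relaxed molecules of the two sides at ωB97M-V/def2-TZVP//B3LYP-D3(BJ)/def2-SVP in the gas phase proved 0.7 kcal/mol too low, which counts as a hit.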